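Question: for the exo cycloaddition `CC(=O)[N-:6][N+:8](C)=[CH2:4].COC[CH:9]=[CH2:7]>>COC[C@H:9]1[CH2:4][N:8](C)[N:6](C(C)=O)[CH2:7]1`, follow the changing bonds along the computed path and state where the transition state lies and how high the barrier is.

Two bonds have to be made, and they are C4-C9 and N6-C7. No bond of the drawn structures has to be broken outright. The partner `CC(=O)[N-:6][N+:8](C)=[CH2:4]` carries a methylene carbon, C4, doubly bonded to the positively charged nitrogen N8, and N8 is in turn attached to the negatively charged nitrogen N6, which bears the acetyl group. The other partner, `COC[CH:9]=[CH2:7]`, is a terminal alkene in which C7 is the methylene end and C9 carries the methoxymethyl group. In the drawn structures C4-N8 drops to a single bond, and C9-C7 drops to a single bond as well. The atoms C4, N8, N6, C7 and C9 end up joined in a ring in the product `COC[C@H:9]1[CH2:4][N:8](C)[N:6](C(C)=O)[CH2:7]1`, and both formal charges are gone. The product ring as drawn has five members, two of them neighbouring nitrogens.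

Three things are open. How far apart do the reacting atoms stand at the reactant end of the path? Where on the path does the transition state lie? How high is the energy there?

Two conventions are needed for the answer. On energies, unless something else is named, an energy here is an electronic energy at B3LYP-D3(BJ)/def2-SVP in the gas phase, and a barrier is counted from the complex of the two partners. On bonding, bond orders are Wiberg bond orders in the IAO basis.

Start at the reactant end and look at the two gaps that have to close, from C4 to C9 and from N6 to C7. In the calculation, 2% into the stretch of the path in which the bonds change, the electronic energy at B3LYP-D3(BJ)/def2-SVP in the gas phase stands at 3.0 kcal/mol above the complex of the two partners; C4-C9 is 2.93 Å long (bond order 0.05), N6-C7 is 2.70 Å long (0.06).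

The next thing to look at is the same pair of distances in the middle of the path, along with the bond orders that go with them and the energy at that place. There, 50% into that stretch the energy stands at 7.8 kcal/mol; C4-C9 is 2.25 Å long (bond order 0.33), N6-C7 is 2.27 Å long (0.29).

Where is the saddle point? By the computed path, the transition state comes at 49% of the stretch of the path in which the bonds change. Measured by the bonds themselves, judged by how far the bond changes have come, the transition state is early.

Do the changes come in separate episodes? On this the finding is that along the path the bonds change in one stage. For each new bond the midpoint of its own change can be located. For the carbon-carbon bond, C4-C9 reaches half of its change at 59% of the stretch of the path in which the bonds change. For the nitrogen-carbon bond, N6-C7 reaches half of its change at 65% of that stretch.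

What remains is the height of the barrier. The optimised saddle point corresponds to a 7.8 kcal/mol barrier in electronic energy above the complex of the two partners at B3LYP-D3(BJ)/def2-SVP in the gas phase. A single-point energy on the same geometries yields an 11.7 kcal/mol barrier in electronic energy above the complex of the two partners at ωB97M-V/def2-TZVP//B3LYP-D3(BJ)/def2-SVP in the gas phase.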